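Bonds to make and break in `FC(F)(F)c1ccc([C@@H:3]([CH:2]=[CH2:8])[O:7][C:1](C(Cl)(Cl)Cl)=[NH:5])cc1>>FC(F)(F)c1ccc(/[CH:3]=[CH:2]/[CH2:8][NH:5][C:1](C(Cl)(Cl)Cl)=[O:7])cc1`: N5-C8 forms and O7-C3 breaks. As drawn, from left to right, this step is a [3,3]-sigmatropic rearrangement of an allylic imidate to an amide (the Overman type).

The reactant is open-chain in its reacting part, with one stereocentre, C3. That carbon carries one hydrogen, a benzene ring with a trifluoromethyl group at the para position, O7, and a vinyl group made of C2 and C8, with C8 as its terminal methylene end. O7 links C3 to C1, and C1 carries a trichloromethyl group and a double bond to N5, which bears one hydrogen. Walking from C8 through C2, C3, O7 and C1 to N5 gives a chain of six atoms with C8 and N5 at its ends. At the saddle point these reacting atoms form a ring of six atoms, in a chair shape. On the carbon side of the chain, C2-C8 drops to a single bond and C3-C2 rises to a double bond. On the other side, N5-C1 drops to a single bond and C1-O7 rises to a double bond. New in the product is an amide: C1 now bears O7 as a carbonyl oxygen, and N5 bears C8 as a methylene carbon. C3 now bears the benzene ring and one hydrogen on a trans double bond, and the product has no stereocentre.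

Counted from the reactant at its lowest located minimum: electronic energies, gas phase, geometries from B3LYP-D3(BJ)/def2-SVP throughout. -1.5 kcal/mol: by so much this step's barrier moves from M06-2X/def2-TZVP, 35.8 kcal/mol, to ωB97M-V/def2-TZVP, 34.3 kcal/mol. The 211 steps of its class computed alike show -2.1 kcal/mol in the median for that change, eight of ten between -3.0 kcal/mol and -1.3 kcal/mol: this step lies inside that span. To estimate the barrier at ωB97M-V/def2-TZVP of a next step computed alike, take its barrier at M06-2X/def2-TZVP, add the median of the class and keep 0.9 kcal/mol as allowance; eight of ten or more of the counted steps lay inside. Taken as it is, this step's barrier at M06-2X/def2-TZVP misses the one at ωB97M-V/def2-TZVP by 1.5 kcal/mol; the class's median added gives a sum of 33.7 kcal/mol, 0.6 kcal/mol away: within the allowance. The 211 steps counted include this step.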